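Which bonds have to be made and broken in `Fc1c(F)c(F)c([C@@H:6]2[CH:9]=[CH:3][S:2]2)c(F)c1F>>Fc1c(F)c(F)c(/[CH:6]=[CH:9]/[CH:3]=[S:2])c(F)c1F`?

The step drawn here, read from left to right, is a four-electron ring opening of a 2H-thiete.

S2-C6 is the bond that breaks, and no new bond joins atoms that were apart in the reactant. Along the chain of atoms that remains, C3-C9 drops to a single bond, S2-C3 rises to a double bond and C9-C6 rises to a double bond.

What stands around these bonds in the reactant? The molecule is a four-membered ring of S2, C3, C9 and C6, with sulfur as its one heteroatom. S2 is bonded to C3 and to C6, and the ring's double bond lies between C3 and C9, each of which carries one hydrogen. C6 is the ring's saturated carbon and a stereocentre as drawn. It bears one hydrogen and a pentafluorophenyl group, whose five ring positions beyond the point of attachment all carry fluorine.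

What does the open form look like? The product is a chain running S2, C3, C9, C6, with the sulfur at its end as the thiocarbonyl of a thioaldehyde and C3 as the carbon carrying the aldehyde-type hydrogen. The pentafluorophenyl group ends the chain at C6, and the drawing places it trans to C3 across C9-C6.

Every structure stays as optimised in the gas phase; a solvent model changes the energy alone; every barrier is taken from the reactant at its lowest located minimum; one level serves throughout, B3LYP-D3(BJ)/def2-SVP, and the energies are electronic.

This step's barrier is 15.9 kcal/mol in the gas phase and 15.5 kcal/mol in a conductor-like polarizable continuum model of toluene, and the shift is -0.4 kcal/mol.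

With 106 steps of this class counted, the same change of medium shifts the barrier by -0.6 kcal/mol in the median, and by -1.1 kcal/mol to -0.1 kcal/mol in eight of ten; this step is one of the counted; it lies within that span.

Should a further step of the class come up, the estimate of the barrier in the conductor-like model of toluene is the value in the gas phase less 0.6 kcal/mol; that estimate has a margin of 0.5 kcal/mol (so far does the span reach from its median); that margin is on the change of medium alone; the margin of this class is larger than half of its median shift (0.5 kcal/mol against 0.6 kcal/mol): in eight of ten counted steps the barrier shifts the same way, by -1.1 kcal/mol at one end and -0.1 kcal/mol at the other, so the class gives the direction and not the size.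

For the step at hand, 15.9 kcal/mol less 0.6 kcal/mol gives 15.3 kcal/mol; the barrier computed in the conductor-like model of toluene is 15.5 kcal/mol, and that leaves 0.2 kcal/mol, inside the margin; had nothing been taken off, 0.4 kcal/mol would lie between the two. On the same geometries the more reliable ωB97M-V/def2-TZVP gives this step a gas-phase barrier of 23.5 kcal/mol.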